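The forecaster saw the structures and the bonds that change; it saw no number of the calculation. The step is drawn as `c1(c(c(O)c2CCOc3cc4c(cc(C[N:2](CCC[CH2:4][Br:1])CCN(C)C)n4C)cc3-c2[nH]1)C(O)=O)=O>>OC(=O)c1c(=O)[nH]c2c(CCOc3c-2cc2c(n(c(C[N+:2]4([CH2:4]CCC4)CCN(C)C)c2)C)c3)c1O.[Br-:1]`.

The change drawn is a displacement of bromide by an amine of the same chain, which closes a ring.

Which atoms are involved? N2 carries three carbon substituents. One of them is a four-carbon chain with C4 as its terminal carbon, and C4 is bonded to Br1. N2-C4 forms and C4-Br1 breaks. The product as drawn holds a five-membered ring and a cationic nitrogen, beside a bromide anion.

What would the structures say about the barrier? The forecaster reasoned that the step would turn two neutral groups into a cation and an anion. It reasoned that in the gas phase the separation of charge would be paid for by attraction within the forming ion pair. It expected that cost to weigh on the barrier. The forecaster thought the chain would help, since it would hold the nucleophile near the carbon. It expected the tertiary amine to be a good nucleophile. The forecaster argued that the five-membered closure would miss a linear attack angle. It assumed that this would add some cost. It also reasoned that the three substituents on the nitrogen would count against the attack.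

What should the transition state look like? The forecaster pictured a late structure, with the carbon-bromine bond greatly stretched. It expected the forming nitrogen-carbon bond to be not far beyond its final length.

How high does the barrier lie? Structures and energies stem from a neural network potential named OrbMol v2. Here barriers start from the starting minimum, as gas-phase electronic energy. The ring closure meets a 27.9 kcal/mol barrier. The blind guess of 23.0 kcal/mol for the barrier proved 4.9 kcal/mol too low. One initial conformer underlies the barrier.

And the balance of the step? Across it stands a reaction energy that comes to 0.2 kcal/mol from one end of the path to the other, where the products lie together as an ion pair.

Now the two changing bonds. GFN2-xTB provided the Wiberg bond orders. The calculation pairs N2-C4 with a bond order of 0.32 in the transition structure with C4-Br1 with a bond order of 0.56. By these bond orders, the structure lies earlier than the late one the forecaster pictured.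

How long is the breaking bond? The computed structures give a C4-Br1 distance of 1.95 Å at the reactant end of the path and C4-Br1 at 2.47 Å at the saddle point. The guess of 2.60 Å for C4-Br1 turned out 0.13 Å too long.

And the forming bond? The optimised structures show N2-C4 at 1.52 Å at the product end of the path and N2-C4 at 2.03 Å at the transition state. The forecast of 2.05 Å for N2-C4 turned out 0.02 Å too long. The potential imitates ωB97M-V in def2-TZVPD. The reaction energy is uphill only because nothing solvates the ions in the gas phase: in a polar solvent such a ring closure runs downhill, to the ammonium salt.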